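Trust nothing yet but the drawing: `CCOC(=O)[C@@H]1[C@H](C)[C@H:1]2[N:2]=[N:4][C@@H:3]1[CH:9]=[N:7]2>>CCOC(=O)[C@@H]1[C@H](C)[CH:1]=[N:7][CH:9]=[CH:3]1.[N:4]#[N:2]`. Which groups sit beside the reacting atoms? The bridgehead C1 carries N2 and the ring nitrogen N7, and the carbon next to it bears the methyl group. The other bridgehead, C3, carries N4 and C9, and the carbon next to it bears the ethyl ester group. N2 and N4 share a double bond, and so do N7 and C9. Two bonds break, C3-N4 and N2-C1. On the right of the arrow the drawing has C3-C9 and C1-N7 as double bonds and N7-C9 as a single bond, while N2 and N4 stand apart as dinitrogen. The step drawn here, read from left to right, is a retro-Diels-Alder loss of dinitrogen from the bridged adduct of an azine and an alkene or allene.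

What could one claim from this alone? The forecaster reasoned that the new triple bond should make this step strongly downhill. A step of that kind should have an early transition state. The forecaster expected a low barrier for such a cleavage. It also argued that the two breaking bonds should differ. The forecaster reasoned that the lone pair on N7 could feed into the orbital emptying at C1. It judged that C3 would find less relief on cleavage. N2-C1 should then run ahead of C3-N4 in one continuous motion. The forecaster pictured a single transition state with no intermediate plateau.

Those are claims, so now to the check. What follows is electronic energy at B3LYP-D3(BJ)/def2-SVP in the gas phase, with each barrier counted from the minimum at the reactant end of the path, wherever nothing else is named. The charges are IAO charges and the bond orders are of Wiberg's kind, in the IAO basis.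

What do C3-N4 and N2-C1 look like near the summit of the climb? At 26% of the stretch of the path in which the bonds change, the electronic energy at B3LYP-D3(BJ)/def2-SVP in the gas phase is 8.7 kcal/mol above the minimum at the reactant end of the path, with C3-N4 at 1.87 Å (bond order 0.56), N2-C1 at 1.77 Å (0.61). And where exactly does the summit lie? The transition state is reached at 27% of the stretch of the path in which the bonds change. The blind forecast that the transition state would be early holds: judged by how far the bond changes have come, the transition state is early.

How high is that summit? The calculation gives a 12.3 kcal/mol barrier at ωB97M-V/def2-TZVP//B3LYP-D3(BJ)/def2-SVP in the gas phase, in electronic energy, above the minimum at the reactant end of the path. Beside it stands an 8.7 kcal/mol barrier at B3LYP-D3(BJ)/def2-SVP in the gas phase, in electronic energy, above the minimum at the reactant end of the path. The blind forecast of 14.0 kcal/mol for the barrier in electronic energy above the minimum at the reactant end of the path at B3LYP-D3(BJ)/def2-SVP in the gas phase lies 5.3 kcal/mol over the calculated value.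

Do C3-N4 and N2-C1 change in one movement or in several? The blind forecast that the path would run in one stage holds: along the path the bonds change in one stage. Does one of the two bonds then change sooner than the other? C3-N4 reaches half of its change at 32% of the stretch of the path in which the bonds change, and N2-C1 reaches half of its change at 35% of that stretch. As for the sequence, the blind forecast that N2-C1 would change before C3-N4 along the path stays open: the calculation does not settle it.

What is left of C3-N4 and N2-C1 further on? At 51% of the stretch of the path in which the bonds change, the electronic energy at B3LYP-D3(BJ)/def2-SVP in the gas phase is 1.0 kcal/mol above the minimum at the reactant end of the path, with C3-N4 at 2.13 Å (bond order 0.23), N2-C1 at 2.05 Å (0.26). From the point at 51% of that stretch the energy has 33.1 kcal/mol yet to fall to the minimum at the product end of the path. The step as a whole has a reaction energy of -32.1 kcal/mol at B3LYP-D3(BJ)/def2-SVP in the gas phase, in electronic energy, between the minima at the two ends of the path.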